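What could the forecaster see? The drawn structures, the bonds that change, the level and the medium; no number of the calculation. The reactant is `CC(C)(C)[C:4](/[CH:9]=[C:8](/C)[O:7][C:5](C)=O)=[O:2]` and the product is `CC(C)(C)/[C:4](=[CH:9]/[C:8](C)=[O:7])[O:2][C:5](C)=O`. In the reactant the acetyl carbon C5 is bonded to the enol oxygen O7, and O2 is the carbonyl oxygen on C4, the carbon that bears the tert-butyl group. In the product C5 is bonded to O2, and O7 is the carbonyl oxygen on C8. O2-C5 forms and O7-C5 breaks in the same step. O2-C4 and C9-C8 drop to single bonds, and C4-C9 and C8-O7 rise to double bonds.

The forecaster pictured a single saddle with C5 roughly tetrahedral and partly bonded to both oxygens. It reasoned that both carbon-oxygen distances should be long at that point. The forecaster reasoned that one enol ester becoming another should leave the two ends nearly equivalent, so that the two distances should be almost equal. It expected O7-C5 to be marginally the longer of the two. The forecaster concluded that the transition state should be central. The forecaster argued that the acetyl group would have to bend out of conjugation and that charge separation would develop with no external assistance. The barrier should then lie in the range of an uncatalysed intramolecular transesterification.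

Is there one saddle between the two ends? The path has a single stage, and the saddle point has a single imaginary frequency of 371i cm-1.

How long is the breaking bond there? The calculation has O7-C5 at 1.39 Å at the reactant end of the path, and then O7-C5 at 1.73 Å at the transition state. The forecast of 1.97 Å for O7-C5 came out 0.24 Å too long.

And the forming bond? The optimised structures give O2-C5 at 1.39 Å at the product end of the path, and then O2-C5 at 1.73 Å at the transition state. The forecast of 1.93 Å for O2-C5 came out 0.20 Å too long. O2-C5 at the transition state, 1.73 Å, and O7-C5, 1.73 Å, are about the same. Along the path O7-C5 and O2-C5 change together.

Lengths alone leave open how far each bond has gone, and that needs a measure: the bond orders are of Wiberg's kind, in the IAO basis and the charges are IAO charges, at B3LYP-D3(BJ)/def2-SVP. The saddle point has O2-C5 with a bond order of 0.48 at the transition state and O7-C5 with a bond order of 0.48. Along the backbone stand C4-C9 with a bond order of 1.36 and C8-O7 with a bond order of 1.40. The other pair of the backbone has O2-C4 with a bond order of 1.39 and C9-C8 with a bond order of 1.35. O2-C5 stands at 48% of its change in bond order, and O7-C5 stands at 51% of its change in bond order. On average the two forming and breaking bonds stand at 50% of their change in bond order, with a synchronicity of 0.97 at the transition state. The blind forecast that the transition state would be central holds: the saddle point is central.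

What remains to be known is the energy. For that, the level is ωB97M-V/def2-TZVP//B3LYP-D3(BJ)/def2-SVP in the gas phase and the energies are given in electronic energy, unless something else is named; a barrier is counted from the reactant at its lowest located minimum. The balance of the step comes to a -0.6 kcal/mol reaction energy in electronic energy between the separate, relaxed molecules of the two sides at ωB97M-V/def2-TZVP//B3LYP-D3(BJ)/def2-SVP in the gas phase.

How high is the climb, and how much does it hang on the method? On the geometries optimised at B3LYP-D3(BJ)/def2-SVP, the saddle point's and those of the minima on both sides, the barrier in electronic energy above the reactant at its lowest located minimum in the gas phase comes to 12.1 kcal/mol at B3LYP-D3(BJ)/def2-SVP, 11.7 kcal/mol at B3LYP-D3(BJ)/6-31G(d), 14.5 kcal/mol at ωB97X-D/def2-SVP, 14.6 kcal/mol at ωB97X-D/def2-TZVP and 13.8 kcal/mol at ωB97M-V/def2-TZVP. The blind forecast of 30.0 kcal/mol for the barrier in electronic energy above the reactant at its lowest located minimum at ωB97M-V/def2-TZVP//B3LYP-D3(BJ)/def2-SVP in the gas phase came out 16.2 kcal/mol too high.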